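`C[C:7]1=[C:2](c2ncco2)[CH2:3][C:1](=[O:5])[CH2:9]1`

A methyl group sits on C7 and an oxazole ring on C2 in `C[C:7]1=[C:2](c2ncco2)[CH2:3][C:1](=[O:5])[CH2:9]1`, and C7 and C2 share the ring double bond. The ring has five members. C1 holds the carbonyl oxygen O5, with the methylene carbons C3 and C9 on its two sides. The whole step as drawn is `C[C:7]1=[C:2](c2ncco2)[CH2:3][C:1](=[O:5])[CH2:9]1>>C[C:7]([C:2](c1ncco1)=[CH2:3])=[CH2:9].[C-:1]#[O+:5]`. As drawn, from left to right, this step is a cheletropic loss of carbon monoxide from a cyclic ketone to a diene. Reading across the arrow, C3-C1 and C9-C1 break. C3-C2 and C7-C9 each rise to a double bond, C1-O5 rises to a triple bond, and C2-C7 drops to a single bond. C1 leaves with O5 as carbon monoxide, and the diene `[CH2:9]=[C:7](C)[C:2](=[CH2:3])c1ncco1` remains, with the methyl group still on C7 and the oxazole ring still on C2.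

How high is the barrier to this loss of carbon monoxide? What does the step cost from one side of the arrow to the other? And how far do those two numbers differ from level to level? The saddle point and the minima on both sides were optimised at B3LYP-D3(BJ)/def2-SVP, and every other level here is a single point on those geometries.

Barriers are counted from the reactant at its lowest located minimum; unless something else is named they are given in electronic energy, in the gas phase, at B3LYP-D3(BJ)/def2-SVP. On that footing the step has a barrier of 56.8 kcal/mol in electronic energy above the reactant at its lowest located minimum at B3LYP-D3(BJ)/def2-SVP in the gas phase. Across the arrow, the calculation gives a 35.8 kcal/mol reaction energy in electronic energy between the separate, relaxed molecules of the two sides at B3LYP-D3(BJ)/def2-SVP in the gas phase.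

The first single point swaps the basis set alone. Now the step carries a barrier of 55.1 kcal/mol in electronic energy above the reactant at its lowest located minimum at B3LYP-D3(BJ)/6-31G(d)//B3LYP-D3(BJ)/def2-SVP in the gas phase. Between the two sides there is a 35.5 kcal/mol reaction energy in electronic energy between the separate, relaxed molecules of the two sides at B3LYP-D3(BJ)/6-31G(d)//B3LYP-D3(BJ)/def2-SVP in the gas phase. Set against B3LYP-D3(BJ)/def2-SVP, B3LYP-D3(BJ)/6-31G(d)//B3LYP-D3(BJ)/def2-SVP lowers the barrier, counted from the reactant at its lowest located minimum, by 1.7 kcal/mol, both in electronic energy in the gas phase.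

A further basis set comes next, again with the same functional. This time the step has a barrier of 53.2 kcal/mol in electronic energy above the reactant at its lowest located minimum at B3LYP-D3(BJ)/def2-TZVP//B3LYP-D3(BJ)/def2-SVP in the gas phase. The two sides stand apart by a 29.1 kcal/mol reaction energy in electronic energy between the separate, relaxed molecules of the two sides at B3LYP-D3(BJ)/def2-TZVP//B3LYP-D3(BJ)/def2-SVP in the gas phase. Set against B3LYP-D3(BJ)/def2-SVP, B3LYP-D3(BJ)/def2-TZVP//B3LYP-D3(BJ)/def2-SVP lowers the barrier, counted from the reactant at its lowest located minimum, by 3.6 kcal/mol, both in electronic energy in the gas phase.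

Now the basis set of the optimisation returns and another functional takes over. The saddle point then comes with a barrier of 64.3 kcal/mol in electronic energy above the reactant at its lowest located minimum at PBE0-D3(BJ)/def2-SVP//B3LYP-D3(BJ)/def2-SVP in the gas phase. For the two sides the entry is a 46.4 kcal/mol reaction energy in electronic energy between the separate, relaxed molecules of the two sides at PBE0-D3(BJ)/def2-SVP//B3LYP-D3(BJ)/def2-SVP in the gas phase. Set against B3LYP-D3(BJ)/def2-SVP, PBE0-D3(BJ)/def2-SVP//B3LYP-D3(BJ)/def2-SVP raises the barrier, counted from the reactant at its lowest located minimum, by 7.5 kcal/mol, both in electronic energy in the gas phase.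

A third functional follows on that same basis set. Here the step shows a barrier of 65.5 kcal/mol in electronic energy above the reactant at its lowest located minimum at ωB97X-D/def2-SVP//B3LYP-D3(BJ)/def2-SVP in the gas phase. Its two sides are separated by a 39.4 kcal/mol reaction energy in electronic energy between the separate, relaxed molecules of the two sides at ωB97X-D/def2-SVP//B3LYP-D3(BJ)/def2-SVP in the gas phase. Set against B3LYP-D3(BJ)/def2-SVP, ωB97X-D/def2-SVP//B3LYP-D3(BJ)/def2-SVP raises the barrier, counted from the reactant at its lowest located minimum, by 8.7 kcal/mol, both in electronic energy in the gas phase.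

The last single point keeps that third functional and changes the basis set as well. The step ends up with a barrier of 61.8 kcal/mol in electronic energy above the reactant at its lowest located minimum at ωB97X-D/6-311+G(d,p)//B3LYP-D3(BJ)/def2-SVP in the gas phase. Across the arrow stands a 33.6 kcal/mol reaction energy in electronic energy between the separate, relaxed molecules of the two sides at ωB97X-D/6-311+G(d,p)//B3LYP-D3(BJ)/def2-SVP in the gas phase. Set against B3LYP-D3(BJ)/def2-SVP, ωB97X-D/6-311+G(d,p)//B3LYP-D3(BJ)/def2-SVP raises the barrier, counted from the reactant at its lowest located minimum, by 4.9 kcal/mol, both in electronic energy in the gas phase. Outside that comparison, ωB97M-V/def2-TZVP, which benchmarks usually find more accurate, gives this step a barrier of 58.6 kcal/mol and a reaction energy of +29.1 kcal/mol on the same geometries.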